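`COC(=O)O[C@H]1C[C@@H:2]2[CH:3]=[C:1](C(=O)OC)[C@H:8]1[O:9][C:4]2=O`

The bonds that have to be made and broken among C1, C2, C3, C4, C8 and O9 are read from the reaction as drawn: `COC(=O)O[C@H]1C[C@@H:2]2[CH:3]=[C:1](C(=O)OC)[C@H:8]1[O:9][C:4]2=O>>COC(=O)O[C@H]1C[CH:2]=[CH:3][C:1](C(=O)OC)=[CH:8]1.O=[C:4]=[O:9]`. The step drawn here, read from left to right, is a retro-Diels-Alder loss of carbon dioxide from the bicyclic adduct of a 2-pyrone and an alkene. The reactant is a single molecule in which three bridges of two atoms each join the bridgehead carbons C2 and C8, and each bridgehead bears one hydrogen. One bridge is the double bond between C3 and C1, where C3 bears a hydrogen and C1 bears a methyl ester group. The second bridge is the lactone unit: O9 is bonded to C8, while C4 is bonded to O9 and C2 and carries a carbonyl oxygen. The third bridge consists of two saturated carbons, a methylene group bonded to C2 and a ring carbon bonded to C8 that bears a methyl carbonate group through oxygen. The third bridge, C2, C3, C1 and C8 make up a six-membered carbocycle, which the lactone unit spans. Two bonds break, C2-C4 and C8-O9. C2-C3 and C1-C8 each rise to a double bond, and C3-C1 drops to a single bond. O9-C4 rises to a double bond, and C4 departs as carbon dioxide, bearing O9 and the former carbonyl oxygen. New in the carbocycle is a pair of double bonds joined through a single bond: C2, C3 and C8 now bear one hydrogen each, and C1 bears the ester group. One level throughout, B3LYP-D3(BJ)/def2-SVP, geometries and harmonic frequencies included; 298.15 K, an ideal gas at 1 atm; in this class one molecule passes through the saddle point; each barrier is taken from the reactant at its lowest located minimum. Three terms lead from the electronic barrier to the free energy of activation: zero-point energy, thermal enthalpy, and minus the temperature times the entropy, each as a change. The electronic barrier of this step, 32.8 kcal/mol, becomes 29.6 kcal/mol in free energy: the correction amounts to -3.2 kcal/mol. By itself the entropy term is -0.8 kcal/mol: on one molecule's way to the saddle point, translation and nearly all rotation stay as they were. 244 steps counted for the class: a median correction of -3.0 kcal/mol, four in five between -3.5 kcal/mol and -2.6 kcal/mol; this step's correction lies inside that range. With only the electronic barrier of a further step in hand: take off 3.0 kcal/mol, keep 0.5 kcal/mol as margin; at least four of five counted steps lay inside. 32.8 kcal/mol less 3.0 kcal/mol leaves 29.8 kcal/mol; computed: 29.6 kcal/mol; the gap, 0.2 kcal/mol, lies inside the margin.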